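The forecaster could see two structures, the bonds that change between them, the level of theory and the medium. It could see no number of the calculation. The step as drawn is this: `C[C:4]([CH3:5])=[C:8](C)[C:9](C1OCCO1)=[O:6]>>C[C:4](=[CH2:5])/[C:8](C)=[C:9](/C1OCCO1)[OH:6]`.

As drawn, from left to right, this step is a [1,5] sigmatropic shift of hydrogen from a methyl group, cis to the carbonyl group, to the oxygen of an enone or enal, giving a dienol.

What does the drawing settle? On the left, `C[C:4]([CH3:5])=[C:8](C)[C:9](=[O:6])C1OCCO1` has H5 on the methyl carbon C5, and C5 is bonded to C4. C4 carries a second methyl group and is double-bonded to C8. C8 carries a methyl group of its own and is bonded to the carbonyl carbon C9. C9 holds O6 and the dioxolane ring. On the right, `[CH2:5]=[C:4](C)/[C:8](C)=[C:9](\[OH:6])C1OCCO1` has the former H5 on O6. The H5-C5 bond breaks and the H5-O6 bond forms. C5-C4 rises to a double bond, and C8-C9 rises to a double bond. C4-C8 drops to a single bond, and C9-O6 drops to a single bond. A drawing can tell us all of that. It cannot tell us the height of the barrier, the length of either bond to H5 at the top, or the position of the top between the two ends of the path. Each of these has to be asked separately.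

The forecaster started from the two ends. It reasoned that the dienol should lie clearly above the enone. The forecaster argued that a carbon-oxygen double bond would be traded for a carbon-carbon double bond and that a terminal methylene would be generated. A sizeable endothermicity was thought to push the transition state toward the product side. The breaking bond to C5 should therefore be considerably stretched, and the forming bond to O6 should already be fairly short. The forecaster concluded that the transition state would be late. The forecaster reasoned that the barrier would be the intrinsic pericyclic cost plus a large share of that endothermicity. The forecaster committed itself to a figure for the barrier and to a figure for each of the two lengths.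

Now to the calculation, and any energy needs its terms fixed at the outset: energies are given in free energy (low modes after Grimme, 1 M) at ωB97M-V/def2-TZVP//B3LYP-D3(BJ)/def2-SVP in the gas phase and a barrier is counted from the minimum at the reactant end of the path, unless something else is named. Is there a single climb to speak of, or a halt along the way? In the calculation, the path has a single stage. How far apart do the two ends lie? The two minima are separated by a reaction energy that comes to 9.8 kcal/mol in free energy (low modes after Grimme, 1 M) between the minima at the two ends of the path at ωB97M-V/def2-TZVP//B3LYP-D3(BJ)/def2-SVP in the gas phase. And how high is the pass between them? The molecule has to cross a 26.9 kcal/mol barrier in free energy (low modes after Grimme, 1 M) above the minimum at the reactant end of the path at ωB97M-V/def2-TZVP//B3LYP-D3(BJ)/def2-SVP in the gas phase. The blind forecast of 38.0 kcal/mol for the barrier in free energy (low modes after Grimme, 1 M) above the minimum at the reactant end of the path at ωB97M-V/def2-TZVP//B3LYP-D3(BJ)/def2-SVP in the gas phase was 11.1 kcal/mol too high.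

What do the distances say at that pass? Take the carbon end, where the departing hydrogen starts from a plain bond. The optimised structures have H5-C5 measuring 1.10 Å at the reactant end of the path and H5-C5 measuring 1.39 Å at the transition state. The forecast of 1.38 Å for H5-C5 was 0.01 Å too short, which counts as a hit. The oxygen end needs its own reference, the bond as it stands in the finished dienol. Here the structures have H5-O6 measuring 0.97 Å at the product end of the path and H5-O6 measuring 1.24 Å at the transition state. The forecast of 1.27 Å for H5-O6 was 0.03 Å too long, which counts as a hit.

Two lengths to two different atoms still leave the question of position open, and for that the electrons have to be counted. Charges are IAO charges and bond orders are Wiberg bond orders in the IAO basis, at B3LYP-D3(BJ)/def2-SVP. Charge comes next, atom by atom. The calculation pairs a charge of 0.16 e on H5 at the reactant end of the path with a charge of 0.27 e on H5 at the transition state. For the carbon that gives up the hydrogen, the pair is a charge of -0.39 e on C5 at the reactant end of the path and a charge of -0.46 e on C5 at the transition state. For the oxygen that receives it, the pair is a charge of -0.42 e on O6 at the reactant end of the path and a charge of -0.44 e on O6 at the transition state.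

What of the bonds themselves? The saddle point has an H5-C5 bond order of 0.43 and an H5-O6 bond order of 0.42. Along the chain of heavy atoms it has a C5-C4 bond order of 1.38 and a C8-C9 bond order of 1.38. The two remaining bonds of that chain show a C4-C8 bond order of 1.34 and a C9-O6 bond order of 1.38.

How far has each bond to the hydrogen come on its way? H5-C5 has covered 56% of the way to its product bond order, and H5-O6 has covered 52% of the way to its product bond order. At the transition state, H5-C5 and H5-O6 are about equally far along, with a synchronicity of 0.96 at the transition state. The two forming and breaking bonds have made 54% of their change in bond order on average at the transition state. The blind forecast that the transition state would be late does not hold: this is a central transition state.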